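`CC(C)C[C:7]1=[CH:1][CH:3]=[CH:2][C@@H:6]1[SiH3:9]`

The ring of the reactant has five carbon atoms, and its two substituents sit on neighbouring positions. C6 carries the silyl group, with silicon Si9, and one hydrogen; C7 carries the isobutyl group and no hydrogen. C6 is the one saturated ring atom. C7 is joined to C1 by a double bond, another double bond lies between C3 and C2, and C1, C3 and C2 each carry one hydrogen. C6 is bonded to C7 and to C2, and this closes the ring.

The step to follow is `CC(C)C[C:7]1=[CH:1][CH:3]=[CH:2][C@@H:6]1[SiH3:9]>>CC(C)C[C@@:7]1([SiH3:9])[CH:1]=[CH:3][CH:2]=[CH:6]1`. The step drawn here, read from left to right, is a [1,5]-sigmatropic shift of a silyl group around a cyclopentadiene ring.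

In the drawn product, Si9 sits on C7, which also keeps the isobutyl group and has become the saturated ring atom. C6 keeps its hydrogen, and Si9 keeps its three hydrogens. Si9-C7 forms and Si9-C6 breaks. In the ring, C6-C2 and C1-C3 gain double-bond character, and C7-C1 and C3-C2 drop to a single bond.

For the numbers that come next, here the level is B3LYP-D3(BJ)/def2-SVP in the gas phase, energies are told in electronic energy and a barrier is measured from the minimum at the reactant end of the path, save where something else is named. In the same way, by bond order is meant the Wiberg bond order in the IAO basis, by charge the IAO charge. Along the path the bonds change in one stage.

The atoms to watch on the climb are Si9, C6 and C7: 51% into the stretch of the path in which the bonds change, the electronic energy at B3LYP-D3(BJ)/def2-SVP in the gas phase stands at 14.8 kcal/mol above the minimum at the reactant end of the path; Si9-C7 is 2.21 Å long (bond order 0.33), Si9-C6 is 2.10 Å long (0.53).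

How high is the barrier to carrying Si9 from C6 to C7? The calculation finds a barrier of 15.3 kcal/mol above the minimum at the reactant end of the path, in electronic energy at B3LYP-D3(BJ)/def2-SVP in the gas phase. Beside it stands a barrier of 13.6 kcal/mol above the minimum at the reactant end of the path, in electronic energy at ωB97M-V/def2-TZVP//B3LYP-D3(BJ)/def2-SVP in the gas phase.

Where does the transition state lie? 57% of the stretch of the path in which the bonds change lies before the transition state.

And how do the two bonds to Si9 stand there? 57% into the stretch of the path in which the bonds change, the electronic energy at B3LYP-D3(BJ)/def2-SVP in the gas phase stands at 15.3 kcal/mol above the minimum at the reactant end of the path; Si9-C7 is 2.16 Å long (bond order 0.42), Si9-C6 is 2.15 Å long (0.44).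

How far have the bond changes come at the transition state? Judged by how far the bond changes have come at the transition state, 51% on average (under 40% early, over 60% late), the transition state is central; the per cent of the stretch says where it lies on the way, which is another measure.

Beyond the transition state, the place to look is again Si9, with its neighbours C6 and C7: 99% into the stretch of the path in which the bonds change, the electronic energy at B3LYP-D3(BJ)/def2-SVP in the gas phase stands at 6.1 kcal/mol above the minimum at the reactant end of the path; Si9-C7 is 1.96 Å long (bond order 0.73), Si9-C6 is 2.53 Å long (0.09).

From the point at 99% of that stretch the energy has 2.1 kcal/mol yet to fall to the minimum at the product end of the path. In the calculation, the step has a 4.0 kcal/mol reaction energy between the minima at the two ends of the path, in electronic energy at B3LYP-D3(BJ)/def2-SVP in the gas phase.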